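`CC(=O)OC[C:8]1=[CH:6][C@H:9](C)[S:3](=O)(=O)[CH2:1]1>>CC(=O)OC[C:8](/[CH:6]=[CH:9]/C)=[CH2:1].O=[S:3]=O`

`C[C@H:9]1[CH:6]=[C:8](CC#N)[CH2:1][S:3]1(=O)=O>>C/[CH:9]=[CH:6]/[C:8](CC#N)=[CH2:1].O=[S:3]=O`

The pair shown is made of two reactions of a single class: from left to right as drawn, a cheletropic loss of sulfur dioxide from a 3-sulfolene to a diene each time.

Both the acetoxymethyl member and the cyanomethyl member start from one molecule, a five-membered ring of one sulfur atom and four carbon atoms. In each, the ring runs from S3 through C1, C8, C6 and C9 back to S3, with a double bond between C8 and C6, and S3 carries two oxygen atoms. On the right-hand side of each stand two molecules: sulfur dioxide, which is S3 with its two oxygen atoms, and an open-chain diene whose carbon chain runs C1, C8, C6, C9. The bonds C9-S3 and C1-S3 are gone. C9-C6 rises to a double bond and C8-C1 rises to a double bond, while C6-C8 drops to a single bond. The one group that is changed stands on C8: an acetoxymethyl group in the acetoxymethyl member, a cyanomethyl group in the cyanomethyl member. On the left-hand side C8 is a ring atom joined to C1 and C6; on the right-hand side it is an inner carbon of the diene chain, joined to the same two atoms. On each side the group therefore sits directly on an atom whose bonds change, and C8 has no bond to S3 on either side.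

The same structures, those optimised in the gas phase, are used in both media; two reaction energies within 1.0 kcal/mol of each other are too close to call; otherwise the more negative one is named as the lower; the reaction energies compared are electronic ones, from the single level B3LYP-D3(BJ)/def2-SVP; right-hand side less left-hand side, taken between the separate, relaxed molecules of the two sides: that is either member's reaction energy.

The reaction energies in the gas phase are 8.8 kcal/mol (the acetoxymethyl member) and 7.2 kcal/mol (the cyanomethyl member): the cyanomethyl member is lower in reaction energy by 1.6 kcal/mol.

For the reaction energy in a conductor-like polarizable continuum model of toluene the calculation returns 10.6 kcal/mol for the acetoxymethyl member and 9.2 kcal/mol for the cyanomethyl member; the difference comes to 1.4 kcal/mol, and the lower value belongs to the cyanomethyl member.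

Subtracting the acetoxymethyl member's reaction energy from the cyanomethyl member's gives the energy of a formal exchange: the cyanomethyl member's reaction forwards, the acetoxymethyl member's backwards.

Between the gas phase and the conductor-like model of toluene the shifts in reaction energy are +1.8 kcal/mol for the acetoxymethyl member, +2.0 kcal/mol for the cyanomethyl member; with its sign, the difference is -1.6 kcal/mol before and -1.4 kcal/mol after the change, 0.2 kcal/mol apart.

From 285 reactions of this class 365 pairs were formed and counted: the median shift of a reaction energy is 1.7 kcal/mol in size, the median change of a difference 0.2 kcal/mol; eight in ten differences change by 0.5 kcal/mol or less; a lower member can be named in the gas phase in 269 pairs: in the conductor-like model of toluene the same member is lower in 262, the other in none, and the call is too close in 7; this pair is part of that count.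

Given a further pair from this class, the difference in the conductor-like model of toluene can be put equal to the one in the gas phase, a rule that is off by 0.5 kcal/mol or less eight times out of ten; of the 269 ranked pairs the ranking survives in 262; for a single reaction energy the median shift is 1.7 kcal/mol, two times the difference's 0.2 kcal/mol or more; what is measured is the change of medium, not the error of the continuum model.

In this pair the difference changes by 0.2 kcal/mol, within the rule's 0.5 kcal/mol; and the cyanomethyl member keeps the lower reaction energy from the gas phase to the conductor-like model of toluene.

How often such an estimate holds was counted on some computed cases of the class; for further cases it may hold less often.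

On the same geometries the more reliable ωB97M-V/def2-TZVP gives gas-phase reaction energies of +17.7 kcal/mol for the acetoxymethyl member and +16.1 kcal/mol for the cyanomethyl member.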